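In the ketene `C[CH:6]=[C:1]=O` the terminal carbon C6 bears a methyl group and one hydrogen, and C1 carries a doubly bonded oxygen; in the aldehyde `CN(C)c1ccc([CH:2]=[O:3])cc1` the carbonyl carbon C2 is attached to a benzene ring with a dimethylamino group in the para position. The drawn product is `CN(C)c1ccc([C@@H:2]2[C@@H:6](C)[C:1](=O)[O:3]2)cc1`, which holds a four-membered ring. The step drawn here, read from left to right, is a [2+2] cycloaddition of a ketene with a carbonyl compound to a beta-lactone. C6-C2 forms and C1-O3 forms, while C6-C1 and C2-O3 each drop to a single bond.

The forecaster reasoned that the para dimethylamino group would make O3 a stronger nucleophile toward C1 and would stabilise positive charge on C2. The forecaster judged that a ketene and an aldehyde would still react slowly without a catalyst. It reasoned that the amino group would take only a part off the barrier of a plain aryl aldehyde. The forecaster argued that trading two pi bonds for two sigma bonds would release energy, and it reasoned that the four-membered ring would limit that gain.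

Unless something else is named, an energy here is an electronic energy at ωB97M-V/def2-TZVP on geometries from B3LYP-D3(BJ)/def2-SVP in the gas phase, and a barrier is counted from the separated molecules. The calculation finds a barrier in electronic energy above the separated molecules at ωB97M-V/def2-TZVP//B3LYP-D3(BJ)/def2-SVP in the gas phase that comes to 20.0 kcal/mol. The blind forecast of 24.0 kcal/mol for the barrier in electronic energy above the separated molecules at ωB97M-V/def2-TZVP//B3LYP-D3(BJ)/def2-SVP in the gas phase lies 4.0 kcal/mol over the calculated value.

The same saddle point can be quoted in other kinds of energy. The first correction leads to a barrier in electronic energy with zero-point energy above the separated molecules at ωB97M-V/def2-TZVP//B3LYP-D3(BJ)/def2-SVP in the gas phase that comes to 21.7 kcal/mol. The next kind of energy yields a barrier in enthalpy above the separated molecules at ωB97M-V/def2-TZVP//B3LYP-D3(BJ)/def2-SVP in the gas phase that comes to 21.0 kcal/mol. The free energy of activation is the free-energy difference between the saddle point and the separated molecules at a given temperature and standard state. Its first form here is a barrier in free energy (harmonic, 1 atm) above the separated molecules at ωB97M-V/def2-TZVP//B3LYP-D3(BJ)/def2-SVP in the gas phase that comes to 34.4 kcal/mol. A second treatment of the vibrations yields a barrier in free energy (low modes after Grimme, 1 atm) above the separated molecules at ωB97M-V/def2-TZVP//B3LYP-D3(BJ)/def2-SVP in the gas phase that comes to 35.2 kcal/mol. Two values complete the series: a barrier in free energy (harmonic, 1 M) above the separated molecules at ωB97M-V/def2-TZVP//B3LYP-D3(BJ)/def2-SVP in the gas phase that comes to 32.5 kcal/mol and a barrier in free energy (low modes after Grimme, 1 M) above the separated molecules at ωB97M-V/def2-TZVP//B3LYP-D3(BJ)/def2-SVP in the gas phase that comes to 33.3 kcal/mol.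

The method can be varied as well, while the structures stay untouched. Keeping the structures of the saddle point and of the minima on both sides as B3LYP-D3(BJ)/def2-SVP gave them, the barrier in electronic energy above the separated molecules in the gas phase is 13.2 kcal/mol at B3LYP-D3(BJ)/def2-SVP, 12.9 kcal/mol at B3LYP-D3(BJ)/6-31G(d), 19.6 kcal/mol at M06-2X/6-311+G(d,p), 20.4 kcal/mol at ωB97X-D/6-311+G(d,p) and 20.0 kcal/mol at ωB97M-V/def2-TZVP. Each alternative can then be set against the method that supplied the geometries. For the first, in electronic energy in the gas phase, the change from B3LYP-D3(BJ)/def2-SVP to B3LYP-D3(BJ)/6-31G(d)//B3LYP-D3(BJ)/def2-SVP moves the barrier, counted from the separated molecules, by 0.4 kcal/mol, which counts as about the same. Turning to the second, in electronic energy in the gas phase, the change from B3LYP-D3(BJ)/def2-SVP to M06-2X/6-311+G(d,p)//B3LYP-D3(BJ)/def2-SVP raises the barrier, counted from the separated molecules, by 6.3 kcal/mol. And for the third, in electronic energy in the gas phase, the change from B3LYP-D3(BJ)/def2-SVP to ωB97X-D/6-311+G(d,p)//B3LYP-D3(BJ)/def2-SVP raises the barrier, counted from the separated molecules, by 7.2 kcal/mol.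

The surrounding medium is the last thing varied, through four continuum models. Going from the gas phase to a conductor-like polarizable continuum model of toluene at B3LYP-D3(BJ)/def2-SVP, in electronic energy, lowers the barrier, counted from the separated molecules, by 1.5 kcal/mol, and going from the gas phase to the SMD (solvation model based on density) continuum model of toluene at B3LYP-D3(BJ)/def2-SVP, in electronic energy, lowers the barrier, counted from the separated molecules, by 1.2 kcal/mol. Going from the gas phase to a conductor-like polarizable continuum model of acetonitrile at B3LYP-D3(BJ)/def2-SVP, in electronic energy, lowers the barrier, counted from the separated molecules, by 3.2 kcal/mol, and going from the gas phase to the SMD (solvation model based on density) continuum model of acetonitrile at B3LYP-D3(BJ)/def2-SVP, in electronic energy, lowers the barrier, counted from the separated molecules, by 3.3 kcal/mol.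

What remains is where the step leads. The calculation places the end of the path at a reaction energy of -24.7 kcal/mol in electronic energy between the minima at the two ends of the path at ωB97M-V/def2-TZVP//B3LYP-D3(BJ)/def2-SVP in the gas phase. Beside it stands a reaction energy of -20.5 kcal/mol in electronic energy between the minima at the two ends of the path at B3LYP-D3(BJ)/def2-SVP in the gas phase. A third figure is a reaction energy of -29.2 kcal/mol in electronic energy between the separate, relaxed molecules of the two sides at ωB97M-V/def2-TZVP//B3LYP-D3(BJ)/def2-SVP in the gas phase. The blind forecast of -21.0 kcal/mol for the reaction energy in electronic energy between the separate, relaxed molecules of the two sides at ωB97M-V/def2-TZVP//B3LYP-D3(BJ)/def2-SVP in the gas phase lies 8.2 kcal/mol over the calculated value.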